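What does it take to pull two adjacent nitrogen atoms out of a six-membered ring and set two carbon atoms in their place? The reaction as drawn is `FC(F)(F)[c:9]1nc[cH:8][n:1][n:4]1.Clc1ccccc1C[C:6]#[CH:2]>>FC(F)(F)[c:9]1nc[cH:8][cH:2][c:6]1Cc1ccccc1Cl.[N:1]#[N:4]`. As drawn, from left to right, this step is a Diels-Alder reaction of a triazine or pyridazine with an alkyne in which dinitrogen leaves in the same kinetic step. From the saddle point the path followed at this level leads down to the aromatic ring and dinitrogen and passes the bicyclic adduct's geometry without stopping at a minimum. Here partner A is `FC(F)(F)[c:9]1nc[cH:8][n:1][n:4]1`, which bears N1, N4, C8 and C9, and partner B is `[CH:2]#[C:6]Cc1ccccc1Cl`, which bears C2 and C6.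

In partner A, C9 carries the trifluoromethyl group and is bonded to N4; N4 is bonded to N1, and N1 to C8, which carries a hydrogen. In partner B, C2 is the terminal alkyne carbon with its hydrogen, and C6 carries the methylene group that leads to the chlorophenyl ring. Two bonds have to form, C9-C6 and C8-C2, so the two substituted carbons C9 and C6 end up as neighbours in the new ring. Two bonds have to break, C9-N4 and N1-C8, and N1 and N4 leave as dinitrogen. Three things stay open. Do the four bonds move at once, or does one pair go first? How far has each come at the top of the path? And what does the climb cost?

What does the saddle point look like? Its optimised structure has C9-C6 at 2.37 Å and C8-C2 at 2.07 Å and C9-N4 at 1.37 Å and N1-C8 at 1.38 Å at the transition state. And where did the two ring bonds begin? The reactant end has a C9-N4 distance of 1.33 Å at the reactant end of the path and an N1-C8 distance of 1.33 Å.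

How far has each bond come in its change? By bond order is meant the Wiberg bond order in the IAO basis, by charge the IAO charge, at B3LYP-D3(BJ)/def2-SVP. For the two new bonds, C9-C6 stands at 20% of its change in bond order at the transition state, and C8-C2 stands at 27% of its change in bond order. For the two ring bonds, C9-N4 stands at 14% of its change in bond order, and N1-C8 stands at 17% of its change in bond order. On average the four forming and breaking bonds stand at 19% of their change in bond order, and the saddle point is early.

Does the ring wait for the new bonds? As for the sequence, along the path C9-N4 lags behind C9-C6, and along the path N1-C8 lags behind C8-C2. Is there a stopping point along the way? The path runs in two stages through a single transition state, with no minimum between them.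

Which partner gives electrons? Partner B has given up 0.10 e of charge at the transition state, and partner A has taken up 0.10 e of charge at the transition state.

How high is the climb? Here the level is M06-2X/def2-TZVP//B3LYP-D3(BJ)/def2-SVP in the gas phase, energies are told in electronic energy with zero-point energy and a barrier is measured from the separated molecules, save where something else is named. The climb comes out as a barrier of 23.8 kcal/mol at M06-2X/def2-TZVP//B3LYP-D3(BJ)/def2-SVP in the gas phase, in electronic energy with zero-point energy, above the separated molecules. What does it cost to bend the partners into shape, and what comes back from their contact? The 21.0 kcal/mol of electronic energy to distort partner A, the 14.8 kcal/mol of electronic energy to distort partner B and the electronic interaction energy of -19.1 kcal/mol between them add up to the barrier of 16.7 kcal/mol in electronic energy above the separated molecules at B3LYP-D3(BJ)/def2-SVP in the gas phase.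

Where does the step end? It ends with a reaction energy of -101.4 kcal/mol at M06-2X/def2-TZVP//B3LYP-D3(BJ)/def2-SVP in the gas phase, in electronic energy with zero-point energy, between the separate, relaxed molecules of the two sides.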